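On seeing the structures, the forecaster thought of a small ring that would open while a group moves from oxygen to carbon. The reactant is `[H]/N=[C:1](/C)[O:4][C:8]1(O)C/[C:9]1=N\[H]` and the product is `[H]/N=[C:1](C)\[C:9](C[C:8](O)=[O:4])=N\[H]`. As drawn, C8 sits in a three-membered ring and carries a hydroxyl group and O4. C9 is the ring carbon that is doubly bonded to a nitrogen. O4 links C8 to C1, and C1 carries a methyl group and its own double bond to nitrogen. Between the two drawings C8-C9 breaks, C1-O4 breaks and C9-C1 forms. In the product C8 is the carbon of a carboxylic acid group, with O4 as its doubly bonded oxygen. The four reacting atoms C1, O4, C8 and C9 form a ring of four at the transition state.

The forecaster reasoned that opening the small ring and turning C8 into an acid carbon should make the product much more stable than the reactant. It reasoned that such a driving force would pull the transition state toward the reactant side. The forecaster argued that the nitrogen on C9 could take up the electron density set loose at C9, and that the hydroxyl oxygen on C8 would help push C1 off O4. It thought that C1 should be ready to accept a bond from C9. Against this the forecaster judged that a four-centre arrangement would be awkward, so it expected the barrier to be kept from being low. The barrier it expected was of middling height. It expected the carbon-oxygen bond to be clearly stretched and the new carbon-carbon bond to be long still. Weighing the two pulls, the forecaster concluded that the transition state would be central.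

Now to the geometry of the saddle point. The calculation gives lengths of 1.91 Å for C8-C9 and 1.59 Å for C1-O4 and 1.98 Å for C9-C1 at the transition state. A word on what stands behind the next quantities: the charges are IAO charges and the bond orders are of Wiberg's kind, in the IAO basis, at B3LYP-D3(BJ)/def2-SVP on the data set's geometries. For the ring bond the calculation gives a C8-C9 bond order of 0.37 at the transition state, and for the bond to oxygen it gives a C1-O4 bond order of 0.66. The new bond shows a C9-C1 bond order of 0.40, and for the fourth side of the ring of four the calculation gives a C8-O4 bond order of 1.21. On how much each breaking bond has changed: C8-C9 has made 63% of its change in bond order, and C1-O4 has made 34% of its change in bond order. For the forming bond, C9-C1 has made 42% of its change in bond order. On the two breaking bonds: C8-C9 is further along than C1-O4 at the transition state. Over all three, the three forming and breaking bonds have made 46% of their change in bond order on average at the transition state. The charges at the two carbons that join are a charge of 0.02 e on C9 and a charge of 0.33 e on C1. The other two ring atoms carry a charge of -0.37 e on O4 and a charge of 0.50 e on C8.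

What remains is the height of the barrier, and for that a convention is needed: barriers are counted from the reactant as the data set optimised it on its own; unless something else is named they are given in electronic energy, in the gas phase, at B3LYP-D3/TZVP. Bond orders and charges are ours, at B3LYP-D3(BJ)/def2-SVP on the geometries of the RGD1 data set; the energies are that set's own, at B3LYP-D3/TZVP; the set assigned the saddle point to this reaction with a trained classifier, and it reports no path followed from it at a DFT level. The data set lists this step in the opposite direction: the side told here as the reactant is the one that it lists as the product, and the barrier told here is counted from the data set's own energies of the saddle point and of that side. For the step as told here the calculation gives a barrier in electronic energy at B3LYP-D3/TZVP in the gas phase (above the reactant as the data set optimised it on its own) that comes to 59.1 kcal/mol. Between the two sides it gives a reaction energy of -47.0 kcal/mol in electronic energy at B3LYP-D3/TZVP in the gas phase (between the molecules of the two sides, each as the data set optimised it on its own). For the way back it gives a reverse barrier of 106.1 kcal/mol in electronic energy at B3LYP-D3/TZVP in the gas phase (above the product as the data set optimised it on its own).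

Then the verdicts, item by item. On the look of the transition state: the blind forecast that the transition state would be central holds: the saddle point is central. On the breaking bond to oxygen: the blind forecast of 1.95 Å for C1-O4 at the transition state came out 0.36 Å too long. On the forming carbon-carbon bond: the forecast of 2.20 Å for C9-C1 came out 0.22 Å too long. On the barrier: the blind forecast of 27.0 kcal/mol for the barrier in electronic energy at B3LYP-D3/TZVP in the gas phase (above the reactant as the data set optimised it on its own) came out 32.1 kcal/mol too low.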